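`CC(C)(C)[C@@H:4](C)[C:1](=O)[N:8]=[N+:5]=[N-:2]`

On seeing the acyl azide, the forecaster thought of one coupled rearrangement. It reasoned that N5 and N2 would leave N8 as dinitrogen while C4 moved from C1 to N8 in a single concerted step. The drawn reactant is `C[C@@H:4]([C:1](=O)[N:8]=[N+:5]=[N-:2])C(C)(C)C`, and C4 carries a methyl group and a tert-butyl group. The products are `C[C@@H:4]([N:8]=[C:1]=O)C(C)(C)C` and `[N:5]#[N:2]`. One bond forms, C4-N8, and two break, C4-C1 and N8-N5.

The forecaster reasoned that a secondary migrating carbon would bridge willingly and would lower the barrier somewhat. It argued that the strong nitrogen-nitrogen bond of the azide would have to stretch for migration to gain momentum, and that the barrier should stay up for that reason. The forecaster pictured N8-N5 as already lengthened at the transition state and C4-N8 as still long. The forecaster concluded that the transition state would lie near the middle of the path.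

Each of these thoughts needs a number. Four things have to be known: the lengths of N8-N5 and C4-N8 at the saddle point, its height, and its place on the path.

Is there a saddle point at all? The optimised structure has a single imaginary frequency of 537i cm-1. Which bonds carry that motion? Of the stretching of the three forming and breaking bonds in the imaginary mode, N8-N5 makes up 75%. The other two shares are worth having as well: of the stretching of the three forming and breaking bonds in the imaginary mode, C4-N8 makes up 20%, and of the stretching of the three forming and breaking bonds in the imaginary mode, C4-C1 makes up 5%.

Where does N8-N5 start? The reactant has an N8-N5 distance of 1.24 Å at the reactant end of the path. And how long is this bond at the saddle point? The transition state has an N8-N5 distance of 1.80 Å at the transition state. The forecast of 1.62 Å for N8-N5 is 0.18 Å shorter than the calculated value.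

Now the bond that has to form. Its final value is a C4-N8 distance of 1.45 Å at the product end of the path, and the saddle point has a C4-N8 distance of 2.19 Å at the transition state. On this distance, the forecast of 2.02 Å for C4-N8 is 0.17 Å shorter than the calculated value. The remaining bond is C4-C1, with a C4-C1 distance of 1.52 Å at the reactant end of the path and a C4-C1 distance of 1.60 Å at the transition state.

Energy is the next question: what does the step release, and what must be paid to reach the saddle point? What follows is electronic energy with zero-point energy at ωB97M-V/def2-TZVP on geometries from B3LYP-D3(BJ)/def2-SVP in the gas phase wherever nothing else is named, with each barrier counted from the minimum at the reactant end of the path. For the whole step the calculation gives a reaction energy of -58.5 kcal/mol in electronic energy with zero-point energy between the minima at the two ends of the path at ωB97M-V/def2-TZVP//B3LYP-D3(BJ)/def2-SVP in the gas phase. The toll on the way there is a barrier of 23.1 kcal/mol in electronic energy with zero-point energy above the minimum at the reactant end of the path at ωB97M-V/def2-TZVP//B3LYP-D3(BJ)/def2-SVP in the gas phase. The blind forecast of 27.0 kcal/mol for the barrier in electronic energy with zero-point energy above the minimum at the reactant end of the path at ωB97M-V/def2-TZVP//B3LYP-D3(BJ)/def2-SVP in the gas phase lies 3.9 kcal/mol over the calculated value.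

That leaves the place of the saddle point on the path. A length alone leaves open how far a bond has come, and a second measure is needed. Charges are IAO charges and bond orders are Wiberg bond orders in the IAO basis, at B3LYP-D3(BJ)/def2-SVP. The three bonds that form or break stand as N8-N5 with a bond order of 0.48 at the transition state, C4-C1 with a bond order of 0.77 and C4-N8 with a bond order of 0.15. Beside them stand C1-N8 with a bond order of 1.45 and N5-N2 with a bond order of 2.87.

Has charge moved on the two nitrogens of the breaking bond? N5 carries a charge of 0.36 e on N5 at the reactant end of the path and a charge of 0.14 e on N5 at the transition state. Its neighbour N8 carries a charge of -0.32 e on N8 at the reactant end of the path and a charge of -0.25 e on N8 at the transition state.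

What share of each change is done at the saddle point? N8-N5 has made 67% of its change in bond order, C4-C1 has made 20% of its change in bond order, and C4-N8 has made 15% of its change in bond order. Over all three, the three forming and breaking bonds have made 34% of their change in bond order on average. Is the path broken up anywhere? Along the path the bonds change in one stage. As for the sequence, along the path N8-N5 changes before C4-N8, and along the path C4-C1 lags behind N8-N5.

Which end of the path, then, does the saddle point lie nearer? The blind forecast that the transition state would be central does not hold: the transition state is early.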